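Which number should I quote as the barrier for this step?

Let us begin with the drawing: `FC(F)(F)c1cccc(-c2cc[n:2]cc2)c1.[CH2:6]1[O:8][O:9]1>>FC(F)(F)c1cccc(-c2cc[n+:2]([O-:8])cc2)c1.[CH2:6]=[O:9]`. The pyridine is a six-membered ring, and the dioxirane is a three-membered ring of one carbon and two oxygens. N2 carries no substituent, and its two ring neighbours carry none either. An aryl group stands on the ring carbon opposite N2, and that aryl ring bears a trifluoromethyl group at a meta position. In the dioxirane, O8 is bonded to O9 and C6, and C6 carries two hydrogens. Comparing the two sides, N2-O8 forms, O8-O9 breaks and O8-C6 breaks, while O9-C6 rises to a double bond.

The step drawn here, read from left to right, is an oxidation of a pyridine at nitrogen to its N-oxide by a dioxirane.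

The forecaster pictured the lone pair of N2 attacking O8 along the line of the weak oxygen-oxygen bond. It reasoned that this feeble bond should make O8 easy to pry loose. The forecaster argued that a pyridine nitrogen would be less nucleophilic than an alkylamine nitrogen, and it expected the trifluoromethyl group to lower the electron density at N2 a little. It judged that the high reactivity of dioxiranes would offset part of this. For the reaction energy, the forecaster reasoned that trading a weak oxygen-oxygen bond and a carbon-oxygen single bond for a strong carbon-oxygen double bond would pay for the step. It expected the new nitrogen-oxygen bond to be of moderate strength, and it concluded that the step should run downhill.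

Now to your question. Unless something else is named, barriers are counted from the separated molecules and given in electronic energy, in the gas phase, at ωB97M-V/def2-TZVP//B3LYP-D3(BJ)/def2-SVP. On that footing the step faces a barrier of 21.2 kcal/mol above the separated molecules, in electronic energy at ωB97M-V/def2-TZVP//B3LYP-D3(BJ)/def2-SVP in the gas phase. The blind forecast of 15.0 kcal/mol for the barrier in electronic energy above the separated molecules at ωB97M-V/def2-TZVP//B3LYP-D3(BJ)/def2-SVP in the gas phase came out 6.2 kcal/mol too low.

From here we walk through the kinds of energy. First comes a barrier of 21.1 kcal/mol above the separated molecules, in electronic energy with zero-point energy at ωB97M-V/def2-TZVP//B3LYP-D3(BJ)/def2-SVP in the gas phase. Next comes a barrier of 21.1 kcal/mol above the separated molecules, in enthalpy at ωB97M-V/def2-TZVP//B3LYP-D3(BJ)/def2-SVP in the gas phase.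

The free energy of activation is the free-energy difference between the saddle point and the starting state, the quantity that goes into a rate. The harmonic treatment gives a barrier of 30.6 kcal/mol above the separated molecules, in free energy (harmonic, 1 atm) at ωB97M-V/def2-TZVP//B3LYP-D3(BJ)/def2-SVP in the gas phase. At B3LYP-D3(BJ)/def2-SVP in the gas phase, free energy (harmonic, 1 atm) in place of electronic energy raises the barrier, counted from the separated molecules, by 9.4 kcal/mol. Treating the low modes after Grimme brings a barrier of 32.3 kcal/mol above the separated molecules, in free energy (low modes after Grimme, 1 atm) at ωB97M-V/def2-TZVP//B3LYP-D3(BJ)/def2-SVP in the gas phase. Another standard state brings a barrier of 28.7 kcal/mol above the separated molecules, in free energy (harmonic, 1 M) at ωB97M-V/def2-TZVP//B3LYP-D3(BJ)/def2-SVP in the gas phase. On that same standard state, the Grimme treatment yields a barrier of 30.4 kcal/mol above the separated molecules, in free energy (low modes after Grimme, 1 M) at ωB97M-V/def2-TZVP//B3LYP-D3(BJ)/def2-SVP in the gas phase.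

All of these count from the separated molecules. The minimum at the reactant end of the path, the complex of the two partners, is a second starting point. From it the step faces a barrier of 25.7 kcal/mol above the complex of the two partners, in electronic energy at ωB97M-V/def2-TZVP//B3LYP-D3(BJ)/def2-SVP in the gas phase. Free energy on that zero comes to a barrier of 26.2 kcal/mol above the complex of the two partners, in free energy (harmonic, 1 atm) at ωB97M-V/def2-TZVP//B3LYP-D3(BJ)/def2-SVP in the gas phase. The distance between the two zeros has a figure of its own. Counted from the complex of the two partners the barrier in electronic energy at B3LYP-D3(BJ)/def2-SVP in the gas phase is 6.5 kcal/mol higher than counted from the separated molecules. The depth of the complex is no sharp number here: in a double-zeta basis close partners borrow each other's basis functions, and that lowers both the complex and the transition state by a few kcal/mol against the separated molecules.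

Now for where the step leads. The step has a reaction energy of -29.9 kcal/mol between the minima at the two ends of the path, in electronic energy at ωB97M-V/def2-TZVP//B3LYP-D3(BJ)/def2-SVP in the gas phase. The same step shows a reaction energy of -37.1 kcal/mol between the minima at the two ends of the path, in electronic energy at B3LYP-D3(BJ)/def2-SVP in the gas phase. The separated molecules give a reaction energy of -27.0 kcal/mol between the separate, relaxed molecules of the two sides, in electronic energy at ωB97M-V/def2-TZVP//B3LYP-D3(BJ)/def2-SVP in the gas phase. The blind forecast of -42.0 kcal/mol for the reaction energy in electronic energy between the separate, relaxed molecules of the two sides at ωB97M-V/def2-TZVP//B3LYP-D3(BJ)/def2-SVP in the gas phase came out 15.0 kcal/mol too low.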